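I start at the reactant end of the path, with the structure as drawn. The reaction is `C[C:5]12CO[C:4]1(N)[N:1]2[CH3:3]>>C[C:5]1([CH3:3])CO[C:4](N)=[N:1]1`. I read the left side atom by atom. C5 carries a methyl group and a methylene carbon, and it is bonded to C4 and N1. C4 carries an amino group and the ring oxygen, and it is bonded to N1 as well. N1 carries the methyl carbon C3. So C4, C5 and N1 close a three-membered ring. C4, C5, the oxygen and the methylene carbon close a four-membered ring. The two rings share one edge, the bond C5-C4.

Now the right side. C5 carries two methyl groups, and C3 is one of them. C5 still holds the methylene carbon and N1. C4 holds the oxygen, the amino group and N1, with a double bond to N1. The ring has five atoms: C5, the methylene carbon, the oxygen, C4 and N1. N1 has two neighbours, C4 and C5.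

I write down the changes. C5-C3 forms. C5-C4 breaks. C3-N1 breaks. C4-N1 rises to a double bond. So C3 changes its partner, from N1 to C5, and the shared edge goes. That makes four bonds to watch. In the calculation, the reacting atoms form a ring of four atoms at the transition state.

Now my terms. The level is B3LYP-D3(BJ)/def2-SVP in the gas phase and the energies are given in electronic energy, unless something else is named; a barrier is counted from the minimum at the reactant end of the path. The bond orders are of Wiberg's kind, in the IAO basis.

I take the atoms C5, C3 and N1, and then C4. At 2% of the stretch of the path in which the bonds change the electronic energy at B3LYP-D3(BJ)/def2-SVP in the gas phase is 73.7 kcal/mol above the minimum at the reactant end of the path, with C5-C3 at 2.09 Å (bond order 0.14), C5-C4 at 1.43 Å (0.95), C3-N1 at 1.62 Å (0.86).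

Where does the transition state lie? The transition state comes at 26% of the stretch of the path in which the bonds change. Judged by how far the bond changes have come at the transition state, 33% on average (under 40% early, over 60% late), the transition state is early; the per cent of the stretch says where it lies on the way, which is another measure.

How high is it? The calculation finds a barrier of 88.0 kcal/mol in electronic energy above the minimum at the reactant end of the path at B3LYP-D3(BJ)/def2-SVP in the gas phase. Beside it stands a barrier of 84.2 kcal/mol in electronic energy above the minimum at the reactant end of the path at ωB97M-V/def2-TZVP//B3LYP-D3(BJ)/def2-SVP in the gas phase.

How do the bonds compare at that saddle point? At the transition state, C5-C4 is less advanced than C5-C3. C3-N1 and C5-C3 are about equally far along at the transition state.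

Do the bonds change together or one after the other? Along the path C5-C4 lags behind C5-C3. Along the path C3-N1 changes before C5-C4.

Where does C5-C4 stand on the stretch? C5-C4 is half changed at 65% of the stretch of the path in which the bonds change. The path runs in one stage.

I turn to C3 and to C4. At 74% of the stretch of the path in which the bonds change the electronic energy at B3LYP-D3(BJ)/def2-SVP in the gas phase is 42.4 kcal/mol above the minimum at the reactant end of the path, with C5-C3 at 1.54 Å (bond order 0.98), C5-C4 at 1.81 Å (0.35), C3-N1 at 2.16 Å (0.04). At 74% of that stretch the path is not yet at its end: the energy there lies 98.6 kcal/mol above the minimum at the product end of the path. The calculation gives a reaction energy in electronic energy between the minima at the two ends of the path at B3LYP-D3(BJ)/def2-SVP in the gas phase that comes to -56.2 kcal/mol.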